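Notes to self, same saddle point at several levels. Two molecules go in. In `C[CH2:3][OH:5]`, C3 carries a methyl group, two hydrogens (H3 is the one that matters) and the hydroxyl oxygen O5, with H5 on O5. In `COC(=O)OC[C:2](C)=[O:9]`, the carbonyl carbon C2 carries O9, a methyl group and a methylene group, and that methylene leads through an oxygen to a methoxycarbonyl group.

The step as drawn: `C[CH2:3][OH:5].COC(=O)OC[C:2](C)=[O:9]>>C[CH:3]=[O:5].COC(=O)OC[C@H:2](C)[OH:9]`. Reading the two sides against each other, two bonds form, H3-C2 and H5-O9, and two break, H3-C3 and O5-H5. C3-O5 rises to a double bond and C2-O9 drops to a single bond. On the right, C3 is a carbonyl carbon, and C2 holds the former H3 and a hydroxyl group made of O9 and the former H5. The step drawn here, read from left to right, is an uncatalysed transfer of two hydrogens from an alcohol to a carbonyl group.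

The saddle point and the minima on both sides were optimised at B3LYP-D3(BJ)/def2-SVP, and every other level here is a single point on those geometries. Open questions: how high is the barrier at that level, what does each of the other levels do to it, and what does the reaction energy come to at each one?

Convention for these notes: unless something else is named, an energy here is an electronic energy at B3LYP-D3(BJ)/def2-SVP in the gas phase and a barrier is counted from the separated molecules.

Shifts first, and the dispersion term is the place to begin. At B3LYP-D3(BJ)/def2-SVP, in electronic energy, the D3(BJ) dispersion term lowers the barrier, counted from the separated molecules, by 5.2 kcal/mol. Changing the functional and keeping the basis set comes next. With B3LYP-D3(BJ)/def2-SVP as the reference, PBE0-D3(BJ)/def2-SVP//B3LYP-D3(BJ)/def2-SVP gives a barrier, counted from the separated molecules, that is 2.1 kcal/mol lower, in electronic energy in the gas phase. The remaining level differs in functional and basis set both. With B3LYP-D3(BJ)/def2-SVP as the reference, ωB97X-D/6-311+G(d,p)//B3LYP-D3(BJ)/def2-SVP gives a barrier, counted from the separated molecules, that is 7.9 kcal/mol higher, in electronic energy in the gas phase.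

Now the barriers themselves, in the same order, starting from the geometry's own level. The calculation gives a 20.1 kcal/mol barrier in electronic energy above the separated molecules at B3LYP-D3(BJ)/def2-SVP in the gas phase. With the dispersion term taken off, the saddle point stands at a 25.3 kcal/mol barrier in electronic energy above the separated molecules at B3LYP/def2-SVP//B3LYP-D3(BJ)/def2-SVP in the gas phase. The third entry in these notes is an 18.0 kcal/mol barrier in electronic energy above the separated molecules at PBE0-D3(BJ)/def2-SVP//B3LYP-D3(BJ)/def2-SVP in the gas phase. The fourth is a 28.0 kcal/mol barrier in electronic energy above the separated molecules at ωB97X-D/6-311+G(d,p)//B3LYP-D3(BJ)/def2-SVP in the gas phase.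

That leaves the two ends of the step, again in the same order. The starting entry is a reaction energy that comes to -1.1 kcal/mol in electronic energy between the separate, relaxed molecules of the two sides at B3LYP-D3(BJ)/def2-SVP in the gas phase. Then comes a reaction energy that comes to -0.8 kcal/mol in electronic energy between the separate, relaxed molecules of the two sides at B3LYP/def2-SVP//B3LYP-D3(BJ)/def2-SVP in the gas phase. The remaining two are a reaction energy that comes to -0.9 kcal/mol in electronic energy between the separate, relaxed molecules of the two sides at PBE0-D3(BJ)/def2-SVP//B3LYP-D3(BJ)/def2-SVP in the gas phase and a reaction energy that comes to 0.8 kcal/mol in electronic energy between the separate, relaxed molecules of the two sides at ωB97X-D/6-311+G(d,p)//B3LYP-D3(BJ)/def2-SVP in the gas phase.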